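Let me start from the drawing: `COC/[CH:5]=[CH:7]/[CH:3]=[CH2:1].CC(=O)OC[CH:2]=[O:8]>>COC[C@@H:5]1[CH:7]=[CH:3][CH2:1][O:8][C@H:2]1COC(C)=O`. C5 carries a methoxymethyl group and sits at one end of the two double bonds. C1, at the other end, is a bare methylene. C3 and C7 lie between them and carry only hydrogen. The other molecule is an aldehyde: C2 bears the acetoxymethyl group and O8 is the carbonyl oxygen. The step drawn here, read from left to right, is a hetero-Diels-Alder reaction of a diene with a heterodienophile.

I read the changes off the product. C5-C2 forms. C1-O8 forms. These two new bonds close a six-membered ring that holds one oxygen. C7-C3 rises to a double bond. C5-C7 drops to a single bond. C3-C1 drops to a single bond. C2-O8 drops to a single bond.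

At the saddle point the reacting atoms form a ring of six atoms, and the arrangement is exo, with acetoxymethyl as the reference group. The saddle point and the minima on both sides were optimised at B3LYP-D3(BJ)/def2-SVP in gas phase. That is the geometry's own level. Every other level here is a single point on those structures.

What is open? How high is this barrier? What happens to that number when I change the level? How large is the energy of the whole step at each level? I fix the convention now. The level is B3LYP-D3(BJ)/def2-SVP in the gas phase, the energies are given in electronic energy and a barrier is counted from the separated molecules, unless something else is named.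

I take the shifts next. The first single point uses B3LYP/def2-SVP. From B3LYP-D3(BJ)/def2-SVP to B3LYP/def2-SVP//B3LYP-D3(BJ)/def2-SVP the barrier, counted from the separated molecules, rises by 9.6 kcal/mol; both barriers are in electronic energy in the gas phase. The second single point uses PBE0-D3(BJ)/def2-SVP. From B3LYP-D3(BJ)/def2-SVP to PBE0-D3(BJ)/def2-SVP//B3LYP-D3(BJ)/def2-SVP the barrier, counted from the separated molecules, falls by 1.1 kcal/mol; both barriers are in electronic energy in the gas phase.

Now I write down the barriers themselves. Keeping the structures of the saddle point and of the minima on both sides as B3LYP-D3(BJ)/def2-SVP gave them, the barrier in electronic energy above the separated molecules in the gas phase is 19.6 kcal/mol at B3LYP-D3(BJ)/def2-SVP, 29.2 kcal/mol at B3LYP/def2-SVP and 18.5 kcal/mol at PBE0-D3(BJ)/def2-SVP.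

That leaves the whole step, from one side of the arrow to the other. The geometry's own level assigns it a -29.7 kcal/mol reaction energy between the separate, relaxed molecules of the two sides, in electronic energy at B3LYP-D3(BJ)/def2-SVP in the gas phase. The first single point yields a -21.2 kcal/mol reaction energy between the separate, relaxed molecules of the two sides, in electronic energy at B3LYP/def2-SVP//B3LYP-D3(BJ)/def2-SVP in the gas phase. The second single point comes to a -37.6 kcal/mol reaction energy between the separate, relaxed molecules of the two sides, in electronic energy at PBE0-D3(BJ)/def2-SVP//B3LYP-D3(BJ)/def2-SVP in the gas phase.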